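Which groups sit on the reacting atoms? In `C[c:6]1[n:9][cH:3][cH:4][n:10][n:11]1` a methyl group sits on C6, and N9 and N11 flank that carbon in the ring. C4 bears a hydrogen and stands between C3 and N10. In `COB(OC)[CH:7]=[CH2:5]` a boron atom with two methoxy groups sits on C7, and C5 is the bare methylene end.

What do the structures as drawn say about the change? The step reads `C[c:6]1[n:9][cH:3][cH:4][n:10][n:11]1.COB(OC)[CH:7]=[CH2:5]>>COB(OC)[C@@H:7]1[C@@:6]2(C)[N:9]=[CH:3][C@H:4]([N:10]=[N:11]2)[CH2:5]1`.

As drawn, from left to right, this step is a Diels-Alder reaction of an azine with an alkene.

Two new bonds form, C6-C7 and C4-C5. C7-C5 drops to a single bond, and so do C6-N11, N10-C4, C6-N9 and C3-C4. N11-N10 and N9-C3 rise to double bonds. C6 then carries the methyl group, N9, N11 and C7, while C4 carries N10, C3, C5 and a hydrogen.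

What should one look for along the path? The forecaster mistook C4 for the most electrophilic carbon of the ring, which in this triazine is C3. It reasoned that C5 was the open end of the vinyl group. The forecaster expected C4-C5 to run ahead of C6-C7 because C6 had to become fully substituted and C7 carried the boron group. The forecaster thought a full zwitterion next to boron would be unfavourable, so the path should run in one stage. The forecaster expected a central transition state. It expected a barrier that paid for the lost aromatic ring and the new fully substituted carbon at C6.

Now to the path itself. Unless something else is named, an energy here is an electronic energy at B3LYP-D3(BJ)/def2-SVP in the gas phase, and a barrier is counted from the complex of the two partners. The bond orders are of Wiberg's kind, in the IAO basis. The pairs to watch are C6 with C7 and C4 with C5, and in the calculation 27% into the stretch of the path in which the bonds change, the electronic energy at B3LYP-D3(BJ)/def2-SVP in the gas phase stands at 15.8 kcal/mol above the complex of the two partners; C6-C7 is 2.45 Å long (bond order 0.12), C4-C5 is 2.33 Å long (0.16).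

Where does the transition state lie? The transition state comes at 54% of the stretch of the path in which the bonds change. The blind forecast that the transition state would be central holds: the two forming bonds have made 44% of their change in bond order at the transition state, on average: by that measure (under 40% early, over 60% late) it is central; where it lies on the way, in per cent of the stretch, is another measure.

How high is that transition state? The calculation gives a barrier of 23.0 kcal/mol in electronic energy above the complex of the two partners at ωB97M-V/def2-TZVP//B3LYP-D3(BJ)/def2-SVP in the gas phase. On the path itself stands a barrier of 21.9 kcal/mol in electronic energy above the complex of the two partners at B3LYP-D3(BJ)/def2-SVP in the gas phase. The blind forecast of 24.0 kcal/mol for the barrier in electronic energy above the complex of the two partners at B3LYP-D3(BJ)/def2-SVP in the gas phase was 2.1 kcal/mol too high.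

For the sequence of the two new bonds, the blind forecast that C4-C5 would change before C6-C7 along the path has the numbers leaning in its favour: they put C4-C5 ahead, though not by enough on every measure for a firm call. As for the form of the energy profile, the forecast that the path would run in one stage holds: the path has a single stage.

Beyond the saddle point, the atoms to look at are again C6, C7, C4 and C5: 95% into the stretch of the path in which the bonds change, the electronic energy at B3LYP-D3(BJ)/def2-SVP in the gas phase stands at 2.4 kcal/mol above the complex of the two partners; C6-C7 is 1.78 Å long (bond order 0.80), C4-C5 is 1.61 Å long (0.91).

The point at 95% of that stretch is not the path's end: its energy stands 6.3 kcal/mol above the minimum at the product end of the path. The whole path has a reaction energy in electronic energy between the minima at the two ends of the path at B3LYP-D3(BJ)/def2-SVP in the gas phase that comes to -3.9 kcal/mol. This step's reaction energy is better taken from ωB97M-V/def2-TZVP, which on the same geometries gives -10.3 kcal/mol.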